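`N=[C:3](N)[NH2:6].C/[CH:7]=[CH:9]/C`

Which bonds have to be made and broken among C3, N6, C7 and C9 in `N=[C:3](N)[NH2:6].C/[CH:7]=[CH:9]/C>>[H]/N=[C:3](/N)[CH:7](C)[CH:9](C)[NH2:6]`? In this step a carbon-carbon bond forms, a carbon-nitrogen bond forms, a carbon-nitrogen bond breaks and a carbon-carbon double bond becomes a single bond; the steps of its class, steps that start from two molecules, taken from a public data set and computed anew, all share this pattern of bonds between the same elements. The sorting looks at the changing bonds and at which of them share an atom, at nothing beyond in the molecules; the members hold up to 10 non-hydrogen atoms.

What are the two molecules? One is guanidine, `N=[C:3](N)[NH2:6]`: C3 is its central carbon, with a double bond to an imino nitrogen and single bonds to two amino nitrogens, of which N6 carries the label. The other is `C/[CH:7]=[CH:9]/C`, an alkene of four carbons drawn trans. C7 and C9 are its doubly bonded carbons, and each of them carries one hydrogen and one methyl group.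

Which atom goes to which? The amino nitrogen N6 parts from C3 and binds C9, and C3 binds C7. C3-N6 breaks, C9-N6 forms and C7-C3 forms, while C9-C7 drops to a single bond.

What do the reacting atoms make at the saddle point? C3, N6, C9 and C7 form a ring of four atoms there.

What is new in the product, `[H]/N=[C:3](/N)[CH:7](C)[CH:9](C)[NH2:6]`? C3 now bears C7 in the place of N6, beside its imino and amino nitrogens, which makes it an amidine carbon. C7 now bears C3 beside its methyl group. C9 now bears N6 as a primary amino group.

Counted from the separated molecules: electronic energies, gas phase, geometries from B3LYP-D3(BJ)/def2-SVP throughout. This step's barrier is 65.6 kcal/mol at M06-2X/def2-TZVP and 64.8 kcal/mol at ωB97M-V/def2-TZVP: it moves by -0.8 kcal/mol. Over 217 steps of the class, computed alike, that change has a median of -0.9 kcal/mol; its middle eight tenths run from -2.0 kcal/mol to +0.2 kcal/mol: this step lies inside that span. A median move of -0.9 kcal/mol is less than the scatter around it: the allowance counts for more than the median; for a next step computed alike expect the barrier at ωB97M-V/def2-TZVP within 1.1 kcal/mol of its barrier at M06-2X/def2-TZVP plus the class's median: in the class itself that held for eight of ten or more of the steps. 0.8 kcal/mol is this step's miss with nothing added, 0.1 kcal/mol its miss with the median added (65.6 kcal/mol gives 64.7 kcal/mol, against 64.8 kcal/mol at ωB97M-V/def2-TZVP); the second is within the allowance. This step belongs to the 217 steps counted.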